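We start with the ring of atoms in which the bonds change, and we put the step on the board: `CO[C@@H:4]([CH:5]=[CH2:6])[CH2:9][C:3](OC)=[CH2:7]>>CO/[CH:4]=[CH:5]/[CH2:6][CH2:7][C:3](OC)=[CH2:9]`. Let us walk the labels. C6 is the methylene end of the vinyl group on C4, C7 is the methylene end of the double bond at C3, and C4 and C3 each carry a methoxy group, with C9 joining them. Now the drawn changes: C6-C7 forms and C4-C9 breaks. C5-C4 rises to a double bond, and C9-C3 rises to a double bond. C6-C5 drops to a single bond, and C3-C7 drops to a single bond.

As drawn, from left to right, this step is a Cope rearrangement.

At the saddle point, C3, C7, C6, C5, C4 and C9 form a ring of six atoms, and its shape is a boat: they lie roughly as in the boat form of cyclohexane, not as in its chair form. The saddle point and the minima on both sides are optimised at B3LYP-D3(BJ)/def2-SVP in the gas phase, and each other level is a single-point calculation on those structures. How high is the barrier at the level of the geometry? What do M06-2X/def2-TZVP and PBE0-D3(BJ)/def2-TZVP give for it? And how far does each of them stand from the geometry's own number?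

Energies are given in electronic energy at B3LYP-D3(BJ)/def2-SVP in the gas phase and a barrier is counted from the reactant at its lowest located minimum, unless something else is named. The calculation gives this step a 38.1 kcal/mol barrier at B3LYP-D3(BJ)/def2-SVP in the gas phase, in electronic energy, above the reactant at its lowest located minimum. The single points on those structures assign it a 43.8 kcal/mol barrier at M06-2X/def2-TZVP//B3LYP-D3(BJ)/def2-SVP in the gas phase, in electronic energy, above the reactant at its lowest located minimum. Beside that entry on the board we write a 40.2 kcal/mol barrier at PBE0-D3(BJ)/def2-TZVP//B3LYP-D3(BJ)/def2-SVP in the gas phase, in electronic energy, above the reactant at its lowest located minimum.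

Now we turn to the product, where C6-C7 stands and C4-C9 is gone. For the whole step we note a -4.0 kcal/mol reaction energy at B3LYP-D3(BJ)/def2-SVP in the gas phase, in electronic energy, between the reactant and the product, each at its lowest located minimum. The next entry is a -3.4 kcal/mol reaction energy at M06-2X/def2-TZVP//B3LYP-D3(BJ)/def2-SVP in the gas phase, in electronic energy, between the reactant and the product, each at its lowest located minimum. The entry after it is a -4.5 kcal/mol reaction energy at PBE0-D3(BJ)/def2-TZVP//B3LYP-D3(BJ)/def2-SVP in the gas phase, in electronic energy, between the reactant and the product, each at its lowest located minimum.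

Back to the saddle point, and to the gap between each single point and the geometry's own level. We take the levels in the same order as before. For the first of them, from B3LYP-D3(BJ)/def2-SVP to M06-2X/def2-TZVP//B3LYP-D3(BJ)/def2-SVP the barrier, counted from the reactant at its lowest located minimum, rises by 5.7 kcal/mol; both barriers are in electronic energy in the gas phase. For the second, from B3LYP-D3(BJ)/def2-SVP to PBE0-D3(BJ)/def2-TZVP//B3LYP-D3(BJ)/def2-SVP the barrier, counted from the reactant at its lowest located minimum, rises by 2.1 kcal/mol; both barriers are in electronic energy in the gas phase.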